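`FC(F)(F)[C:5]#[CH:4].C[S:3][OH:1]>>C[S@@:3](/[CH:4]=[CH:5]/C(F)(F)F)=[O:1]`

`Fc1ccc([C:5]#[CH:4])cc1.C[S:3][OH:1]>>C[S@:3](/[CH:4]=[CH:5]/c1ccc(F)cc1)=[O:1]`

The two reactions drawn here belong to one class: read from left to right, each is a syn addition of a sulfenic acid to an alkyne over five centres, giving the vinyl sulfoxide.

In the trifluoromethyl member and the 4-fluorophenyl member alike, the reagent is the sulfenic acid `C[S:3][OH:1]`, in which a methyl group and O1 are bonded to S3 and O1 carries H1. Its partner in the trifluoromethyl member is `FC(F)(F)[C:5]#[CH:4]`, and in the 4-fluorophenyl member it is `Fc1ccc([C:5]#[CH:4])cc1`. Each partner is a terminal alkyne: C4 is the end carbon, carrying its own hydrogen, and C5 is the inner carbon. In both reactions two bonds form, C5-H1 and C4-S3, and one breaks, O1-H1. C5-C4 is drawn as a triple bond in the alkyne and as a double bond in the product, and S3-O1 as a single bond in the sulfenic acid and as a double bond in the product. The one group that differs stands directly on C5, an atom that receives a new bond. In the trifluoromethyl member, that group is a carbon bearing three fluorine atoms. In the 4-fluorophenyl member, it is a six-membered aromatic ring with fluorine para to the alkyne. The products are `C[S@@:3](/[CH:4]=[CH:5]/C(F)(F)F)=[O:1]` and `C[S@:3](/[CH:4]=[CH:5]/c1ccc(F)cc1)=[O:1]`: in each, C4 bears the sulfoxide sulfur S3, with O1 and the methyl group still on it, and C5 bears the former H1 and the varied group.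

A barrier means, for both members, the height above the separated molecules; the geometries come from B3LYP-D3(BJ)/def2-SVP for both levels; every barrier below is an electronic energy in the gas phase; two barriers that lie 1.0 kcal/mol or less apart count as too close to call.

The barriers at B3LYP-D3(BJ)/def2-SVP are 3.3 kcal/mol for the trifluoromethyl member and 9.3 kcal/mol for the 4-fluorophenyl member; the trifluoromethyl member's is the lower by 6.0 kcal/mol.

At ωB97M-V/def2-TZVP the calculation gives 8.7 kcal/mol for the trifluoromethyl member and 14.7 kcal/mol for the 4-fluorophenyl member; the gap is 6.0 kcal/mol, and the lower barrier is the trifluoromethyl member's.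

Between B3LYP-D3(BJ)/def2-SVP and ωB97M-V/def2-TZVP the two barriers move by +5.4 kcal/mol (the trifluoromethyl member) and +5.4 kcal/mol (the 4-fluorophenyl member); the gap, the 4-fluorophenyl member's barrier less the trifluoromethyl member's, stays at +6.0 kcal/mol: no move, to the tenth.

Taking the counted pairs of the class together, 212 pairs of 169 reactions, 6.2 kcal/mol is the median size of a barrier's move and 0.3 kcal/mol that of a gap's; eight of ten gaps move by 0.6 kcal/mol or less; of the 99 pairs whose gap is called at B3LYP-D3(BJ)/def2-SVP, the order is kept at ωB97M-V/def2-TZVP by 91, turned round by none and too close to call for 8; this pair is among those counted.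

Should a further pair of this class come up, the estimate of the gap at ωB97M-V/def2-TZVP is the gap at B3LYP-D3(BJ)/def2-SVP, to within 0.6 kcal/mol in eight cases of ten; against a gap's 0.3 kcal/mol, a barrier's own median move is 6.2 kcal/mol: twice as much or more; these numbers leave aside how near either level comes to the truth.

For this pair the gap's move is 0.0 kcal/mol: within the 0.6 kcal/mol of eight in ten; the pair's order holds: the trifluoromethyl member has the lower barrier at B3LYP-D3(BJ)/def2-SVP and at ωB97M-V/def2-TZVP.

How often such an estimate holds was counted on some computed cases of the class; for further cases it may hold less often.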